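The first thing the forecaster pictured was the reaction as drawn: `C[C:9]1=[CH:6][C:3](=O)[C@@H:5]1Oc1ccccc1>>C/[C:9]([CH:6]=[C:3]=O)=[CH:5]/Oc1ccccc1`. The reactant holds a ring of four carbons. C9 and C6 share the ring double bond, and C9 also bears a methyl group. C3 is the carbonyl carbon. C5 is the saturated ring carbon, and it bears the phenoxy group through oxygen. On the right of the arrow the ring is gone. C3-C5 breaks, and the four carbons then lie in an open chain with C5 and C3 at its two ends. C3-C6 rises to a double bond. C3 then carries two double bonds, one to C6 and one to its oxygen. C9-C5 rises to a double bond, and C6-C9 drops to a single bond. The methyl group stays on C9 and the phenoxy group stays on C5. Every change in bonding lies among the four carbons of the ring.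

The step drawn here, read from left to right, is an electrocyclic ring opening of a cyclobutenone to a vinylketene.

The forecaster reasoned that the oxygen on C5 would act as a donor. It mistakenly reasoned that the phenoxy group, which must turn inward to end up cis to the ketene as drawn, would rotate outward as C3-C5 opens. The forecaster thought that the lone pair of that oxygen would then mix favourably with the developing orbital at the breaking bond. An outward turn of this kind was expected to lower the barrier relative to the unsubstituted parent. The forecaster assumed that the methyl group on C9 would be a mild donor, and it reasoned that this group would lower the barrier a little further. The forecaster judged that the carbonyl at C3 would weaken the ring bond. From this balance the forecaster inferred a single figure for the barrier. The forecaster inferred a figure for the stretched C3-C5 as well. The forecaster pictured the transition state near the middle of the path.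

What does the energy of the step look like? Energies are given in enthalpy at PBE0-D3(BJ)/def2-SVP//B3LYP-D3(BJ)/def2-SVP in the gas phase, unless something else is named, and a barrier is counted from the reactant at its lowest located minimum. For the step as a whole the calculation returns a reaction energy in enthalpy between the separate, relaxed molecules of the two sides at PBE0-D3(BJ)/def2-SVP//B3LYP-D3(BJ)/def2-SVP in the gas phase that comes to -0.8 kcal/mol. The height of the saddle point is the next question. The barrier in enthalpy above the reactant at its lowest located minimum in the gas phase, always with the saddle point and the minima on both sides as optimised at B3LYP-D3(BJ)/def2-SVP, comes to 31.8 kcal/mol at B3LYP-D3(BJ)/def2-SVP, 36.1 kcal/mol at ωB97X-D/6-311+G(d,p), 37.1 kcal/mol at ωB97X-D/def2-SVP, 35.6 kcal/mol at ωB97X-D/def2-TZVP and 34.7 kcal/mol at PBE0-D3(BJ)/def2-SVP. The blind forecast of 24.0 kcal/mol for the barrier in enthalpy above the reactant at its lowest located minimum at PBE0-D3(BJ)/def2-SVP//B3LYP-D3(BJ)/def2-SVP in the gas phase came out 10.7 kcal/mol too low.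

What does a surrounding continuum do to that climb? Going from the gas phase to a conductor-like polarizable continuum model of acetonitrile at B3LYP-D3(BJ)/def2-SVP, in electronic energy, moves the barrier, counted from the reactant at its lowest located minimum, by 0.9 kcal/mol, which counts as about the same. Next, going from the gas phase to the SMD (solvation model based on density) continuum model of acetonitrile at B3LYP-D3(BJ)/def2-SVP, in electronic energy, raises the barrier, counted from the reactant at its lowest located minimum, by 1.4 kcal/mol. Turning to the other medium, going from the gas phase to a conductor-like polarizable continuum model of toluene at B3LYP-D3(BJ)/def2-SVP, in electronic energy, moves the barrier, counted from the reactant at its lowest located minimum, by 0.5 kcal/mol, which counts as about the same. Lastly, going from the gas phase to the SMD (solvation model based on density) continuum model of toluene at B3LYP-D3(BJ)/def2-SVP, in electronic energy, raises the barrier, counted from the reactant at its lowest located minimum, by 1.1 kcal/mol.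

What kind of route leads over that saddle point? The path has a single stage, and the saddle point itself carries a single imaginary frequency of 586i cm-1.

How far has the ring opened at the top? The optimised structures have C3-C5 measuring 1.57 Å at the reactant end of the path and C3-C5 measuring 2.15 Å at the transition state. The forecast of 2.10 Å for C3-C5 came out 0.05 Å too short, which counts as a hit.

A length speaks for one bond alone, and the other three ring bonds have changed as well. On the measures used from here on, charges are IAO charges and bond orders are Wiberg bond orders in the IAO basis, at B3LYP-D3(BJ)/def2-SVP. The saddle point has a C3-C5 bond order of 0.40 at the transition state. Around the rest of the ring it has a C3-C6 bond order of 1.36, a C9-C5 bond order of 1.28 and a C6-C9 bond order of 1.38.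

The two ends of the breaking bond can be followed by their charges. The carbonyl carbon has 0.35 e on C3 at the reactant end of the path and 0.39 e on C3 at the transition state. The carbon bearing the phenoxy group has 0.03 e on C5 at the reactant end of the path and -0.05 e on C5 at the transition state.

How far along the path does the saddle point stand? C3-C5 stands at 59% of its change in bond order. As to its position, the blind forecast that the transition state would be central holds: the transition state is central.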